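Start with what is drawn. The alkyne `[CH:7]#[CH:3]` carries only hydrogens on its two carbons, C7 and C3. Its partner `O=[CH:9][NH:8]O` is a formyl group on a nitrogen: C9 bears the carbonyl oxygen and one hydrogen, and N8 bears one hydrogen and a hydroxyl group. In the product `O=[CH:9]/[CH:3]=[CH:7]/[NH:8]O` the two alkyne carbons stand between C9 and N8. So the alkyne is inserted into the bond between the formyl carbon and the nitrogen. C9-C3 forms, N8-C7 forms, and N8-C9 breaks. C3-C7 drops to a double bond. At the transition state the reacting atoms C9, N8, C7 and C3 form a ring of four.

What would one expect from these structures alone? The forecaster reasoned that a closed exchange among four atoms offers poor overlap and that the bond to be cut is a strong one. It reasoned that the alkyne has no group to help it and that the lone pair on nitrogen is partly tied up with the carbonyl group, so neither partner should attack the other readily. The barrier was therefore expected to be high. On the sequence, the forecaster thought that the carbonyl carbon would be the site to be attacked and that the alkyne would supply the electrons, so the carbon-carbon bond should develop first. The forecaster pictured the nitrogen swinging over to the other alkyne carbon only afterwards, with the cleavage expected to trail. The passage should then read as two stages over a single transition state. With one bond made and one beginning to break, the forecaster judged that the transition state would sit in the middle of the path.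

Now to the computed path, with two conventions set down beforehand. On energies: unless something else is named, an energy here is an electronic energy at B3LYP-D3(BJ)/def2-SVP in the gas phase, and a barrier is counted from the complex of the two partners. On the bonding measures: the charges are IAO charges and the bond orders are of Wiberg's kind, in the IAO basis.

The place to look on the way up is the nitrogen, which is tied to C9 and is reaching for C7. 24% into the stretch of the path in which the bonds change, the electronic energy at B3LYP-D3(BJ)/def2-SVP in the gas phase stands at 69.0 kcal/mol above the complex of the two partners; C9-C3 is 2.62 Å long (bond order 0.08), N8-C7 is 1.59 Å long (0.68), N8-C9 is 1.57 Å long (0.75).

How high is the top? The path crests at a 74.3 kcal/mol barrier in electronic energy above the complex of the two partners at B3LYP-D3(BJ)/def2-SVP in the gas phase. A single point on the same geometry yields a 75.7 kcal/mol barrier in electronic energy above the complex of the two partners at ωB97M-V/def2-TZVP//B3LYP-D3(BJ)/def2-SVP in the gas phase. For the height, the blind forecast of 52.0 kcal/mol for the barrier in electronic energy above the complex of the two partners at B3LYP-D3(BJ)/def2-SVP in the gas phase was 22.3 kcal/mol too low.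

Where on the path does that crest stand? The transition state comes at 36% of the stretch of the path in which the bonds change. The blind forecast that the transition state would be central holds: judged by how far the bond changes have come, the transition state is central.

Which of the bonds at the formyl carbon moves when? N8-C9 reaches half of its change at 30% of the stretch of the path in which the bonds change, and C9-C3 reaches half of its change at 85% of that stretch. Concerning the sequence, the blind forecast that C9-C3 would change before N8-C9 along the path does not hold: along the path C9-C3 lags behind N8-C9. The bond from nitrogen to the alkyne can be set against the carbon-carbon bond as well: along the path C9-C3 lags behind N8-C7.

Do these shifts fall into separate phases? As to the shape of the passage, the blind forecast that the path would run in two stages does not hold: along the path the bonds change in one stage.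

What remains is the product end, where the thing to inspect is the formyl carbon and its new neighbour C3. 99% into the stretch of the path in which the bonds change, the electronic energy at B3LYP-D3(BJ)/def2-SVP in the gas phase stands at 28.8 kcal/mol above the complex of the two partners; C9-C3 is 1.60 Å long (bond order 0.94), N8-C7 is 1.36 Å long (1.25), N8-C9 is 2.70 Å long (0.03).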